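One starting structure, `C[N+:4]([B-:5](F)(F)[CH2:8][C:9](c1ccccc1Cl)=[CH2:2])=[CH2:7]`, and two rival paths out of it. Both are allyl shifts, and both end in the same product: `C[N+:4]([B-:5](F)(F)[CH2:8][C:9](c1ccccc1Cl)=[CH2:2])=[CH2:7]>>C[N:4]([B:5](F)F)[CH2:7][CH2:2][C:9](c1ccccc1Cl)=[CH2:8]`. What differs between them is a shape, and to see what that shape belongs to, the drawing has to be taken apart atom by atom.

N4 carries a methyl group, is double-bonded to C7 and is bonded to B5. B5 carries two fluorines and is bonded to C8. C8 is bonded to C9, and C9 bears the chlorophenyl ring and the double bond to C2. Going round from C2 through C9, C8, B5 and N4 to C7 gives the six reacting atoms. C2-C7 forms and C8-B5 breaks. C2-C9 drops to a single bond, C9-C8 rises to a double bond, and N4-C7 drops to a single bond.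

Both paths make and break the same bonds, so the bonds cannot tell them apart. They go by their names instead: at the saddle point the six atoms lie roughly as in the chair form of cyclohexane on the one path and roughly as in its boat form on the other.

A sceptic wants three things settled. Do the two paths end at the same energy? How far has each bond come at each saddle point? How high is each barrier?

Energies need a convention: unless something else is named, an energy here is an electronic energy at ωB97M-V/def2-TZVP on geometries from B3LYP-D3(BJ)/def2-SVP in the gas phase and a barrier is counted from the reactant at its lowest located minimum. On the two ends of the paths, the calculation has it that the reaction energy in electronic energy between the reactant and the product, each at its lowest located minimum at ωB97M-V/def2-TZVP//B3LYP-D3(BJ)/def2-SVP in the gas phase on the allyl shift over the chair path, -24.5 kcal/mol, and that on the allyl shift over the boat path, -24.5 kcal/mol, are about the same.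

Progress along a bond needs a measure too: bond orders are Wiberg bond orders in the IAO basis and charges are IAO charges, at B3LYP-D3(BJ)/def2-SVP. Take the chair path: C2-C7 has made 39% of its change in bond order at the transition state of the allyl shift over the chair path, and C8-B5 has made 21% of its change in bond order. Of these two bonds, at the transition state of the allyl shift over the chair path, C2-C7 is further along than C8-B5. Now the boat path: C2-C7 has made 45% of its change in bond order at the transition state of the allyl shift over the boat path, and C8-B5 has made 32% of its change in bond order. And where do these saddle points stand on the way from reactant to product? In the calculation, the transition state is early in both paths.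

That leaves the heights. The computed answer is that going from the allyl shift over the chair path to the allyl shift over the boat path raises the barrier in electronic energy above the reactant at its lowest located minimum at ωB97M-V/def2-TZVP//B3LYP-D3(BJ)/def2-SVP in the gas phase by 9.3 kcal/mol, from 10.3 kcal/mol to 19.6 kcal/mol. On that gap, the allyl shift over the chair path is favoured over the allyl shift over the boat path, of the paths computed. A sceptic also asks for a second set of barriers: the barrier in electronic energy above the reactant at its lowest located minimum at B3LYP-D3(BJ)/def2-SVP in the gas phase on the allyl shift over the chair path, 6.2 kcal/mol, is lower than that on the allyl shift over the boat path, 15.1 kcal/mol.

What, then, sets the two saddle points apart? Start with the new bond: the share of its change in bond order that C2-C7 has made at the transition state of the allyl shift over the boat path, 45%, is larger than that at the transition state of the allyl shift over the chair path, 39%. Then the charges on the reacting atoms: the two paths are about the same in the charge on C8, the charge on B5 and the charge on C7, all at the transition state. C2 is one end of the new bond, and the charge on C2 at the transition state of the allyl shift over the boat path, -0.33 e, is more negative than that at the transition state of the allyl shift over the chair path, -0.30 e. The breaking bond remains: the share of its change in bond order that C8-B5 has made at the transition state of the allyl shift over the boat path, 32%, is larger than that at the transition state of the allyl shift over the chair path, 21%.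

Does the barrier go along with the share of change that C8-B5 has made?

In this pair the lower barrier in electronic energy above the reactant at its lowest located minimum at ωB97M-V/def2-TZVP//B3LYP-D3(BJ)/def2-SVP in the gas phase goes with the smaller share of its change in bond order that C8-B5 has made at the transition state.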